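`C[C:4]([CH3:8])=[CH:6]/[C:5](C)=[N:1]/c1cc(F)cc(F)c1>>C[C:4](=[CH2:8])/[CH:6]=[C:5](/C)[NH:1]c1cc(F)cc(F)c1`

`CCC/[N:1]=[C:5](\C)[CH:6]=[C:4](C)[CH3:8]>>CCC[NH:1]/[C:5](C)=[CH:6]\[C:4](C)=[CH2:8]`

The two reactions drawn here belong to one class: read from left to right, each is a [1,5] sigmatropic shift of hydrogen from a methyl group, cis to the imine carbon and facing the lone pair of nitrogen, to the nitrogen of a 1-azadiene, giving a dienamine.

The single change between the two structures is the group on N1: a benzene ring bearing two fluorine atoms in the 3,5-difluorophenyl member, and an unbranched chain of three carbons in the propyl member. The group stands directly on N1, an atom that gains a bond in the reaction. In the 3,5-difluorophenyl member a ring carbon is bonded to N1, and the two fluorine atoms occupy the ring positions meta to that carbon, away from the reacting atoms; in the propyl member the end carbon of the chain is bonded to N1. The rest of each reactant is the same: N1 is double-bonded to C5, C5 carries a methyl group and is singly bonded to C6, C6 is double-bonded to C4, and C4 carries two methyl groups. One of these methyl groups is C8, and H8 is one of its three hydrogens. In each reaction the H8-C8 bond breaks and the H8-N1 bond forms. Along the atoms between them, C5-N1 drops to a single bond, C6-C5 rises to a double bond, C4-C6 drops to a single bond and C8-C4 rises to a double bond. Each product has N1 bonded to the former H8, C5 and the unchanged group, with a single bond joining C4 and C6; C8 is now a terminal methylene carbon, and the methyl groups on C4 and C5 are untouched.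

Which barrier is the lower is said only for gaps over 1.0 kcal/mol; both levels use one set of geometries, optimised at B3LYP-D3(BJ)/def2-SVP; the two barriers have the same kind of zero: the reactant at its lowest located minimum; the numbers compared are electronic energies in the gas phase.

At B3LYP-D3(BJ)/def2-SVP, the 3,5-difluorophenyl member has a barrier of 24.9 kcal/mol and the propyl member one of 23.6 kcal/mol; the propyl member's is the lower by 1.3 kcal/mol.

At B3LYP-D3(BJ)/def2-TZVP the calculation gives 26.7 kcal/mol for the 3,5-difluorophenyl member and 25.2 kcal/mol for the propyl member, a gap of 1.5 kcal/mol with the propyl member as the lower.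

The barriers move by +1.8 kcal/mol for the 3,5-difluorophenyl member and by +1.6 kcal/mol for the propyl member between B3LYP-D3(BJ)/def2-SVP and B3LYP-D3(BJ)/def2-TZVP; with its sign, as the propyl member's barrier less the 3,5-difluorophenyl member's, the gap reads -1.3 kcal/mol and then -1.5 kcal/mol: a move of 0.2 kcal/mol.

Across 188 counted pairs of 146 reactions in this class, the same change of level moves a barrier by 1.7 kcal/mol in the median and a pair's gap by 0.3 kcal/mol, sizes without sign; eight of ten gaps move by 0.9 kcal/mol or less; of the 106 pairs whose gap is called at B3LYP-D3(BJ)/def2-SVP, the order at B3LYP-D3(BJ)/def2-TZVP is the same in 96, the reverse in none and too close to call in 10; the class's count takes in this pair too.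

Turning to a further pair of the class, the gap at B3LYP-D3(BJ)/def2-TZVP is estimated as the gap at B3LYP-D3(BJ)/def2-SVP, plus or minus 0.9 kcal/mol in eight cases of ten; against a gap's 0.3 kcal/mol, a barrier's own median move is 1.7 kcal/mol: twice as much or more; what is counted is what the change of level does to a pair's gap, not the error of either level.

For this pair the gap's move is 0.2 kcal/mol: within the 0.9 kcal/mol that covers eight cases of ten; the order of the two holds, with the propyl member the lower at B3LYP-D3(BJ)/def2-SVP as at B3LYP-D3(BJ)/def2-TZVP.

How often such an estimate holds was counted on some computed cases of the class; for further cases it may hold less often.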